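Take the reaction as drawn, and look at which groups sit on the reacting atoms and next to them: `C[Si](C)(C)O[C:4]1=[CH:6][CH:1]=[CH:7][C@@H:9]1[SiH3:2]>>C[Si](C)(C)O[C@@:4]1([SiH3:2])[CH:6]=[CH:1][CH:7]=[CH:9]1`. The step drawn here, read from left to right, is a [1,5]-sigmatropic shift of a silyl group around a cyclopentadiene ring.

What is the reactant? It is a ring of five carbons, C4, C6, C1, C7 and C9, and it carries two silicon-bearing groups. C9 is the one saturated ring carbon: it bears a hydrogen and the silyl group, whose silicon is Si2 and whose three remaining substituents are hydrogens. C4 is joined directly to C9 and bears no hydrogen. It carries an oxygen, and that oxygen carries a trimethylsilyl group. C6, C1 and C7 each bear one hydrogen. The two double bonds of the ring, as you can read off the drawing, are C4-C6 and C1-C7.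

Which atom does the silyl group leave, and which does it reach? It leaves C9 and reaches C4, the ring neighbour that holds the oxygen. Si2-C9 breaks, and the new bond Si2-C4 forms. And what becomes of the double bonds? C4-C6 drops to a single bond, and C1-C7 drops to a single bond. C6-C1 rises to a double bond, and C9-C7 rises to a double bond.

What do you find in the product? C4 is now the saturated ring carbon, bearing the silyl group and the oxygen with its trimethylsilyl group, while C9 bears its hydrogen alone.

Gas phase, electronic energies, barriers from the reactant at its lowest located minimum; the geometries come from B3LYP-D3(BJ)/def2-SVP. The barrier of this step: 19.9 kcal/mol at B3LYP-D3(BJ)/def2-SVP; 19.4 kcal/mol at B3LYP-D3(BJ)/def2-TZVP; the move, -0.5 kcal/mol. That move has a median of -0.1 kcal/mol in its class (212 steps computed alike) and runs from -0.5 kcal/mol to +0.3 kcal/mol in eight of ten: this step lies at the lower edge of that span. A small median move, -0.1 kcal/mol: on a next step of this class computed alike allow for 0.4 kcal/mol around the barrier at B3LYP-D3(BJ)/def2-SVP with the median added: so near the sum came to the barrier at B3LYP-D3(BJ)/def2-TZVP in eight of ten or more of these steps. Tried on this step: 19.8 kcal/mol expected, 19.4 kcal/mol found at B3LYP-D3(BJ)/def2-TZVP: off by 0.4 kcal/mol, inside the allowance.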